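`C[C:5]1=[C:6](c2ccccc2F)[CH2:3][S:9](=O)(=O)[CH2:7]1`

Two bonds have to break in this step, C3-S9 and C7-S9, and both of them join sulfur to carbon. The reactant `C[C:5]1=[C:6](c2ccccc2F)[CH2:3][S:9](=O)(=O)[CH2:7]1` is a five-membered ring of four carbons and one sulfur, and the sulfur carries two oxygens. C5 bears a methyl group and C6 bears an ortho-fluorophenyl ring. The carbon frame reorganises in the same step: C5-C6 drops to a single bond, while C3-C6 and C5-C7 each rise to a double bond. Sulfur dioxide, `O=S=O`, departs, and the diene `C=C(C)C(=C)c1ccccc1F` remains. The whole change is written as `C[C:5]1=[C:6](c2ccccc2F)[CH2:3][S:9](=O)(=O)[CH2:7]1>>C[C:5]([C:6](c1ccccc1F)=[CH2:3])=[CH2:7].O=[S:9]=O`.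

How high is the saddle point of this step? Is that height one number, or does it depend on the kind of energy quoted? Which way does each refinement of the energy move it? An answer needs a convention: the level is ωB97M-V/def2-TZVP//B3LYP-D3(BJ)/def2-SVP in the gas phase and the energies are given in electronic energy, unless something else is named; a barrier is counted from the reactant at its lowest located minimum. On that footing, the step has a barrier of 35.2 kcal/mol in electronic energy above the reactant at its lowest located minimum at ωB97M-V/def2-TZVP//B3LYP-D3(BJ)/def2-SVP in the gas phase.

The bare electronic energy is the start of the ladder, and the vibrations of the two structures supply its next rung. For the zero-point term, going from electronic energy to electronic energy with zero-point energy at B3LYP-D3(BJ)/def2-SVP in the gas phase lowers the barrier, counted from the reactant at its lowest located minimum, by 1.9 kcal/mol. The saddle point then carries a barrier of 33.3 kcal/mol in electronic energy with zero-point energy above the reactant at its lowest located minimum at ωB97M-V/def2-TZVP//B3LYP-D3(BJ)/def2-SVP in the gas phase.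

The enthalpy of activation is the enthalpy of the saddle point minus the enthalpy of the reactant, so it takes in the thermal energy of both structures at the chosen temperature as well as their zero-point energy. For this step, going from electronic energy to enthalpy at B3LYP-D3(BJ)/def2-SVP in the gas phase lowers the barrier, counted from the reactant at its lowest located minimum, by 1.6 kcal/mol. The calculation arrives at a barrier of 33.6 kcal/mol in enthalpy above the reactant at its lowest located minimum at ωB97M-V/def2-TZVP//B3LYP-D3(BJ)/def2-SVP in the gas phase.

The next rung is the free energy, first with every vibration treated as harmonic. Here, going from electronic energy to free energy (harmonic, 1 atm) at B3LYP-D3(BJ)/def2-SVP in the gas phase lowers the barrier, counted from the reactant at its lowest located minimum, by 2.3 kcal/mol. The saddle point stands at a barrier of 32.9 kcal/mol in free energy (harmonic, 1 atm) above the reactant at its lowest located minimum at ωB97M-V/def2-TZVP//B3LYP-D3(BJ)/def2-SVP in the gas phase.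

What happens when the low vibrational modes get their own treatment? Computed that way, the step has a barrier of 32.9 kcal/mol in free energy (low modes after Grimme, 1 atm) above the reactant at its lowest located minimum at ωB97M-V/def2-TZVP//B3LYP-D3(BJ)/def2-SVP in the gas phase.

The last choice is the standard state: the free energies so far refer to a gas at fixed pressure, and the alternative refers to a fixed concentration. With harmonic modes the step then shows a barrier of 32.9 kcal/mol in free energy (harmonic, 1 M) above the reactant at its lowest located minimum at ωB97M-V/def2-TZVP//B3LYP-D3(BJ)/def2-SVP in the gas phase. With the Grimme treatment it shows a barrier of 32.9 kcal/mol in free energy (low modes after Grimme, 1 M) above the reactant at its lowest located minimum at ωB97M-V/def2-TZVP//B3LYP-D3(BJ)/def2-SVP in the gas phase.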